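Question: which of the two orientations of the cycloaddition of `[N-:4]=[N+:1]=[CH:2]c1ccc(Cl)cc1` to `C[C:8]#[C:6]CC#N` has the lower barrier, and how far apart do the two barriers lie?

The groups can be read off the drawn structures. In the diazo compound, C2 carries one hydrogen and a phenyl ring with a chlorine para to the point of attachment; C2 is joined to N1, and N1 to the terminal N4. In the alkyne, the triple bond joins C8 and C6. C8 carries a methyl group, and C6 carries a methylene that bears the cyano group. With labels, the two molecules are `Clc1ccc([CH:2]=[N+:1]=[N-:4])cc1` and `C[C:8]#[C:6]CC#N`.

The ends of the diazo unit, C2 and N4, must each bond to one alkyne carbon, and there are two ways of pairing them. Path 1 is `Clc1ccc([CH:2]=[N+:1]=[N-:4])cc1.C[C:8]#[C:6]CC#N>>C[C:8]1=[C:6](CC#N)[N:4]=[N:1][C@@H:2]1c1ccc(Cl)cc1`. Here C2-C8 and N4-C6 form. Path 2 is `Clc1ccc([CH:2]=[N+:1]=[N-:4])cc1.C[C:8]#[C:6]CC#N>>C[C:8]1=[C:6](CC#N)[C@H:2](c2ccc(Cl)cc2)[N:1]=[N:4]1`. Here C2-C6 and N4-C8 form. On each path, C2-N1 drops to a single bond and the triple bond of the alkyne becomes a double bond in a five-membered ring. In `C[C:8]1=[C:6](CC#N)[N:4]=[N:1][C@@H:2]1c1ccc(Cl)cc1` the methyl-bearing carbon is bonded to C2 and the carbon with the cyanomethyl arm is bonded to N4; in `CC1=C(CC#N)[C@H](c2ccc(Cl)cc2)N=N1` the two are swapped.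

From the structures one would expect the cyano group to pull electron density from the triple bond across the methylene. The forecaster reasoned that an acceptor at C6 would put the larger lobe of the unoccupied alkyne orbital on the remote carbon C8. It reasoned that the nucleophilic C2 should prefer to bond to C8 and that N4 would close onto C6. The forecaster argued that joining the aryl-bearing C2 to the carbon with the small methyl group would ask less than joining it to the carbon with the cyanomethyl arm. Path 2 would reverse both effects. The forecaster thought that the insulating methylene would keep both differences modest. The forecaster expected that path 1 would have the lower barrier by a clear gap.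

The setting, unless another is named: electronic energy, ωB97M-V/def2-TZVP//B3LYP-D3(BJ)/def2-SVP, the gas phase, with a barrier measured from the separated molecules. As to the order of the two barriers, the blind forecast that path 1 would have the lower barrier does not hold: the barrier in electronic energy above the separated molecules at ωB97M-V/def2-TZVP//B3LYP-D3(BJ)/def2-SVP in the gas phase on path 1, 16.3 kcal/mol, is higher than that on path 2, 14.4 kcal/mol. The blind forecast of 1.5 kcal/mol for the gap by which path 1 would lie below the other, both barriers taken in electronic energy above the separated molecules at ωB97M-V/def2-TZVP//B3LYP-D3(BJ)/def2-SVP in the gas phase, came out 3.4 kcal/mol too large.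

Next come the two transition states themselves, and the measure for them is the change in each forming bond. Here the bond orders are of Wiberg's kind, in the IAO basis, at B3LYP-D3(BJ)/def2-SVP. On path 1 the reacting atoms form a ring of five atoms at the transition state: C2-C8 has made 28% of its change in bond order at the transition state of path 1, and N4-C6 has made 24% of its change in bond order. Path 2 has a ring of five reacting atoms as well: C2-C6 has made 29% of its change in bond order at the transition state of path 2, and N4-C8 has made 25% of its change in bond order. The transition state is early in both paths. Set side by side, the two paths are about the same in the mean share of their change in bond order that the two forming bonds have made and the synchronicity, all at the transition state.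

The verdict on the fork rests on the two barriers. Path 2 is favoured over path 1, of the paths computed, and the barrier in electronic energy above the separated molecules at ωB97M-V/def2-TZVP//B3LYP-D3(BJ)/def2-SVP in the gas phase of path 1 lies 1.9 kcal/mol above that of path 2.

For the two products, the calculation finds that the reaction energy in electronic energy between the separate, relaxed molecules of the two sides at ωB97M-V/def2-TZVP//B3LYP-D3(BJ)/def2-SVP in the gas phase on path 2, -55.0 kcal/mol, and that on path 1, -54.3 kcal/mol, are about the same. For the same two transition states, the barrier in electronic energy above the separated molecules at B3LYP-D3(BJ)/def2-SVP in the gas phase on path 2, 10.6 kcal/mol, is lower than that on path 1, 12.8 kcal/mol.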